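Question: what barriers and transition states does the calculation give for the two orientations in which `C[C:9]#[N+:3][CH2-:7]` can add across the double bond of `O=[N+]([O-])/[CH:1]=[CH:4]/C1CC1`?

Answer: the first molecule has three atoms in its reacting chain, C7, N3 and C9. N3 carries the formal positive charge. C7 is a methylene end with the formal negative charge, and C9 carries a methyl group. The second molecule offers C1 and C4, joined by the double bond. C1 carries the nitro group and one hydrogen, and C4 carries the cyclopropyl group and one hydrogen. Each product as drawn holds a five-membered ring with one nitrogen. Two pairings of the chain ends with the alkene carbons are open.

On the path named nitro-bearing carbon at substituted carbon, `C[C:9]#[N+:3][CH2-:7].O=[N+]([O-])/[CH:1]=[CH:4]/C1CC1>>C[C:9]1=[N:3][CH2:7][C@@H:4](C2CC2)[C@@H:1]1[N+](=O)[O-]`, C9-C1 forms, C7-C4 forms, C9-N3 drops from a triple to a double bond, and C1-C4 drops to a single bond. In that product C1 is bonded to C9, which carries the methyl group, and C4 is bonded to the ring methylene C7. On the path named nitro-bearing carbon at unsubstituted carbon, `C[C:9]#[N+:3][CH2-:7].O=[N+]([O-])/[CH:1]=[CH:4]/C1CC1>>C[C:9]1=[N:3][CH2:7][C@H:1]([N+](=O)[O-])[C@H:4]1C1CC1`, C9-C4 forms, C7-C1 forms, C9-N3 drops from a triple to a double bond, and C4-C1 drops to a single bond. In that product C4, with its cyclopropyl group, is bonded to C9, and C1, with its nitro group, is bonded to the ring methylene C7.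

From the structures the forecaster took C7 to be the nucleophilic end of the dipole and C9 its electrophilic end, which is probably mistaken, since the nucleophilic end of a simple nitrile ylide is usually the nitrile carbon, here C9. The forecaster reasoned that the nitro group would pull density from C4 and make it the carbon where a nucleophile adds. It reasoned that C1 would then take the ring-closing bond from the electrophilic end. On its view of the dipole, the forecaster thought that C7 on C4 and C9 on C1 would be the matched pairing. It thought that the cyclopropyl carbon would sit better beside the methylene end than beside the methyl-bearing C9. On the same view of the dipole, the forecaster thought that the other pairing would be mismatched at both ends. The forecaster expected that the nitro-bearing carbon at substituted carbon path would have the lower barrier.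

What follows is electronic energy at ωB97M-V/def2-TZVP on geometries from B3LYP-D3(BJ)/def2-SVP in the gas phase wherever nothing else is named, with each barrier counted from the separated molecules. On the two barriers, the blind forecast that the nitro-bearing carbon at substituted carbon path would have the lower barrier does not hold: the barrier in electronic energy above the separated molecules at ωB97M-V/def2-TZVP//B3LYP-D3(BJ)/def2-SVP in the gas phase on the nitro-bearing carbon at unsubstituted carbon path, -1.2 kcal/mol, and that on the nitro-bearing carbon at substituted carbon path, -0.3 kcal/mol, are about the same.

Two measures describe each saddle point, the distances of the forming bonds and their bond orders, and the bond orders are of Wiberg's kind, in the IAO basis, at B3LYP-D3(BJ)/def2-SVP. The optimised structure on the first path named above has C9-C1 at 2.54 Å and C7-C4 at 2.46 Å at the transition state of the nitro-bearing carbon at substituted carbon path. C7-C4 at the transition state of the nitro-bearing carbon at substituted carbon path, 2.46 Å, is shorter than C9-C1, 2.54 Å. C7-C4 has covered 24% of the way to its product bond order at the transition state of the nitro-bearing carbon at substituted carbon path, and C9-C1 has covered 13% of the way to its product bond order.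

The second path pairs the atoms the other way round, and its optimised structure has C9-C4 at 2.31 Å and C7-C1 at 2.78 Å at the transition state of the nitro-bearing carbon at unsubstituted carbon path. C7-C1 at the transition state of the nitro-bearing carbon at unsubstituted carbon path, 2.78 Å, is longer than C9-C4, 2.31 Å. C9-C4 has covered 26% of the way to its product bond order at the transition state of the nitro-bearing carbon at unsubstituted carbon path, and C7-C1 has covered 12% of the way to its product bond order. Placed along the reaction coordinate, the transition state is early in both paths.

Next come the products, `CC1=NC[C@@H](C2CC2)[C@@H]1[N+](=O)[O-]` and `CC1=NC[C@H]([N+](=O)[O-])[C@H]1C1CC1`. The reaction energy in electronic energy between the separate, relaxed molecules of the two sides at ωB97M-V/def2-TZVP//B3LYP-D3(BJ)/def2-SVP in the gas phase on the nitro-bearing carbon at unsubstituted carbon path, -78.0 kcal/mol, is lower than that on the nitro-bearing carbon at substituted carbon path, -76.8 kcal/mol.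

The saddle points also carry barriers of their own from the geometry optimisation. The barrier in electronic energy above the separated molecules at B3LYP-D3(BJ)/def2-SVP in the gas phase on the nitro-bearing carbon at unsubstituted carbon path, -4.4 kcal/mol, and that on the nitro-bearing carbon at substituted carbon path, -3.9 kcal/mol, are about the same.

The gap between the two paths remains to be stated. The barrier in electronic energy above the separated molecules at ωB97M-V/def2-TZVP//B3LYP-D3(BJ)/def2-SVP in the gas phase of the nitro-bearing carbon at substituted carbon path and that of the nitro-bearing carbon at unsubstituted carbon path lie 0.9 kcal/mol apart, which counts as about the same. The nitro-bearing carbon at unsubstituted carbon path and the nitro-bearing carbon at substituted carbon path lie too close to name a winner.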